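In `CO[c:9]1o[cH:2][cH:3][cH:8]1` the ring carbon C9 carries a methoxy group and is bonded to the ring oxygen; C2, on the other side of that oxygen, carries only hydrogen. Between them lie C8 and C3, each with one hydrogen. In `C/[CH:7]=[CH:6]/C#N` the double bond C7-C6 has a methyl group on C7 and a cyano group on C6, on opposite sides of the double bond. The product `CO[C@:9]12O[C@H:2]([CH:3]=[CH:8]1)[C@H:6](C#N)[C@H:7]2C` shows what has to happen. C9-C7 forms and C2-C6 forms, so the carbon with the methoxy group is joined to the carbon with the methyl group, and the unsubstituted C2 to the carbon with the cyano group. C9-C8 drops to a single bond, C3-C2 drops to a single bond, C7-C6 drops to a single bond, and C8-C3 rises to a double bond. The ring oxygen remains bonded to C9 and C2 and becomes the bridge of a bicyclic product. At the saddle point the reacting atoms form a ring of six atoms, and its shape is endo. This saddle point and the minima on both sides were optimised at B3LYP-D3(BJ)/def2-SVP in the gas phase; every other level enters as a single-point energy on those structures. How high is the barrier, and what does each of the other levels do to it? The convention comes before any number: energies are given in electronic energy at B3LYP-D3(BJ)/def2-SVP in the gas phase, unless something else is named, and a barrier is counted from the separated molecules. The shifts are taken in turn, beginning with the level whose name is that of the geometry's own level minus its added term: going from B3LYP-D3(BJ)/def2-SVP to B3LYP/def2-SVP//B3LYP-D3(BJ)/def2-SVP, in electronic energy in the gas phase, raises the barrier, counted from the separated molecules, by 9.8 kcal/mol. For the remaining level, computed on the same structures, going from B3LYP-D3(BJ)/def2-SVP to M06-2X/6-311+G(d,p)//B3LYP-D3(BJ)/def2-SVP, in electronic energy in the gas phase, raises the barrier, counted from the separated molecules, by 1.1 kcal/mol. The barriers themselves stand in the same order of levels: keeping the structures of the saddle point and of the minima on both sides as B3LYP-D3(BJ)/def2-SVP gave them, the barrier in electronic energy above the separated molecules in the gas phase is 18.7 kcal/mol at B3LYP-D3(BJ)/def2-SVP, 28.5 kcal/mol at B3LYP/def2-SVP and 19.9 kcal/mol at M06-2X/6-311+G(d,p).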